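A: Start with what is drawn. The reactant is `C/[CH:6]=[C:1](/[O:5][C:4](=O)O)C(N)=O`. C6 carries a methyl group and a hydrogen and is double-bonded to C1. C1 carries the primary amide group and the oxygen O5. O5 is joined to C4, and C4 has a carbonyl oxygen and a hydroxyl group besides.

B: And the product?

A: It is `C[CH:6]([C:4](=O)O)[C:1](=[O:5])C(N)=O`. The carboxyl carbon C4 has moved from oxygen to carbon. C6-C4 forms. C4-O5 breaks. C1-O5 rises to a double bond, and C6-C1 drops to a single bond. The reacting atoms C6, C1, O5 and C4 form a ring of four atoms at the transition state.

B: What would one say from the structures alone?

A: The forecaster reasoned that a thermal shift through four centres has no good orbital route, so the barrier should be high. It thought that C6 would act as a nucleophile toward C4, which should take something off that height. It expected the tight ring and the stretching of the carbon-oxygen single bond to remain the main cost.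

B: Anything on the sequence?

A: The forecaster argued that C4 could accept the new bond while its carbonyl oxygen took up electron density for a while. C6-C4 was therefore expected to change before C4-O5, and the path was expected to run in two stages through one transition state. With such a height, the forecaster judged that the transition state should be central.

B: Then walk the path. Conventions, please.

A: For all energies, the level is B3LYP-D3(BJ)/def2-SVP in the gas phase and the energies are given in electronic energy, unless something else is named; a barrier is counted from the minimum at the reactant end of the path. For the bonds, the bond orders are of Wiberg's kind, in the IAO basis and the charges are IAO charges.

B: Where do the two switching bonds stand near the start of the stretch?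

A: The calculation finds that at 3% of the stretch of the path in which the bonds change the electronic energy at B3LYP-D3(BJ)/def2-SVP in the gas phase is 26.3 kcal/mol above the minimum at the reactant end of the path, with C6-C4 at 2.38 Å (bond order 0.03), C4-O5 at 1.40 Å (0.93).

B: Next I would look at the same two contacts in the middle of the stretch.

A: There, at 49% of that stretch the energy is 54.5 kcal/mol, with C6-C4 at 1.99 Å (bond order 0.51), C4-O5 at 1.77 Å (0.41).

B: Where is the saddle point itself?

A: On the same scale, the transition state comes at 42% of the stretch of the path in which the bonds change. On its position, the blind forecast that the transition state would be central holds: judged by how far the bond changes have come, the transition state is central.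

B: How high is it?

A: The top of the path corresponds to a 56.4 kcal/mol barrier in electronic energy above the minimum at the reactant end of the path at B3LYP-D3(BJ)/def2-SVP in the gas phase. A single-point energy on the same geometries yields a 57.2 kcal/mol barrier in electronic energy above the minimum at the reactant end of the path at ωB97M-V/def2-TZVP//B3LYP-D3(BJ)/def2-SVP in the gas phase.

B: And against the estimate made from the structures?

A: The blind forecast of 43.0 kcal/mol for the barrier in electronic energy above the minimum at the reactant end of the path at B3LYP-D3(BJ)/def2-SVP in the gas phase was 13.4 kcal/mol too low.

B: Now the two bonds against each other. Where is each at its midpoint?

A: By the computed bond orders, C6-C4 is half changed at 47% of the stretch of the path in which the bonds change, and C4-O5 is half changed at 43% of that stretch.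

B: What does that leave for the sequence?

A: As to which goes ahead, the blind forecast that C6-C4 would change before C4-O5 along the path stays open: the calculation does not settle it.

B: One matter remains, the shape of the path as a whole.

A: Regarding the number of stages: the forecast that the path would run in two stages does not hold: the path has a single stage.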